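The question: which bonds change in `CCOC(=O)c1ccc[c:2]([C:8](=O)[N:5]=[N+:7]=[N-:3])c1>>CCOC(=O)c1ccc[c:2]([N:5]=[C:8]=O)c1.[N:7]#[N:3]`, and what does the calculation give for the barrier of this step? The step drawn here, read from left to right, is a Curtius rearrangement.

C2-N5 has to be made, and C2-C8 and N5-N7 have to be broken. The reactant `CCOC(=O)c1ccc[c:2]([C:8](=O)[N:5]=[N+:7]=[N-:3])c1` is one molecule, a six-membered benzene ring with two groups on it, separated by one ring carbon. One is an ethyl ester group, and none of its bonds stands among those that change. The other is the acyl azide group on ring carbon C2. In this group C2 is bonded to the carbonyl carbon C8, and C8 carries a doubly bonded oxygen and N5. From N5 the unbranched chain runs on: N5 is doubly bonded to N7, which bears a formal positive charge, and N7 is doubly bonded to the terminal N3, which bears a formal negative charge. C8-N5 is a single bond as drawn, and N5 carries no hydrogen. C2 keeps its two ring neighbours, and C8 keeps its oxygen.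

The right side holds two molecules. `CCOC(=O)c1ccc[c:2]([N:5]=[C:8]=O)c1` is new in C2-N5, which puts an isocyanate group on the ring: C8-N5 is now a double bond, and C8, detached from the ring, bears N5 and its oxygen alone. `[N:7]#[N:3]` is dinitrogen, with a triple bond N7-N3 and no formal charge on either atom.

Barriers from the reactant at its lowest located minimum, in electronic energy, in the gas phase, on geometries optimised at B3LYP-D3(BJ)/def2-SVP. 36.1 kcal/mol at M06-2X/def2-TZVP, 31.9 kcal/mol at ωB97M-V/def2-TZVP: this step's barrier moves by -4.2 kcal/mol between the two. In its class, 203 steps computed alike, the same change comes to -3.8 kcal/mol in the median and to between -4.3 kcal/mol and -3.4 kcal/mol in eight of ten: this step lies inside that span. Add the class's median to a barrier at M06-2X/def2-TZVP: in eight of ten or more of these steps the sum lay within 0.5 kcal/mol of the barrier at ωB97M-V/def2-TZVP; on a next step of the class allow for as much. For this step too the sum came within the allowance: 32.3 kcal/mol, 0.4 kcal/mol from its barrier at ωB97M-V/def2-TZVP.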